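Notes to self on this ring closure, starting from the drawing alone. The reaction as drawn: `CC(C)[C:6]#[N+:1][N-:7]/[C:4](C1CC1)=[N:8]/C>>CC(C)[c:6]1[n:8](C)[c:4](C2CC2)[n:7][n:1]1`. C6 carries the isopropyl group and is triple-bonded to N1, which has the formal plus charge. N1 is joined to N7, which has the formal minus charge. N7 is joined to C4, and C4 bears the cyclopropyl group and a double bond to N8. N8 carries the methyl group. So the chain runs C6, N1, N7, C4, N8, and joining its two ends gives a five-membered ring. C6-N8 is the new bond. In the drawn product, C6-N1 drops to a double bond, N7-C4 rises to a double bond and C4-N8 drops to a single bond. The product has no formal charges.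

As drawn, from left to right, this step is a ring closure of an N-imidoyl nitrile imine to a 4H-1,2,4-triazole.

The saddle point and the minima on both sides were optimised at B3LYP-D3(BJ)/def2-SVP, and every other level here is a single point on those geometries. Open questions for now: how high is the barrier to closing C6-N8, what is the reaction energy, and how far does each number differ from level to level?

For these notes, unless something else is named, barriers are counted from the reactant at its lowest located minimum and given in electronic energy, in the gas phase, at B3LYP-D3(BJ)/def2-SVP. The climb to the saddle point comes out as a 3.9 kcal/mol barrier at B3LYP-D3(BJ)/def2-SVP in the gas phase, in electronic energy, above the reactant at its lowest located minimum. Going on to the product, the calculation has a -56.4 kcal/mol reaction energy at B3LYP-D3(BJ)/def2-SVP in the gas phase, in electronic energy, between the reactant and the product, each at its lowest located minimum.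

My order from here: stay with one functional and change its basis set, then take the other functional with its two basis sets.

The next level is B3LYP-D3(BJ)/def2-TZVP. Its single point puts the saddle point at a 3.9 kcal/mol barrier at B3LYP-D3(BJ)/def2-TZVP//B3LYP-D3(BJ)/def2-SVP in the gas phase, in electronic energy, above the reactant at its lowest located minimum. For reactant to product, it has a -54.7 kcal/mol reaction energy at B3LYP-D3(BJ)/def2-TZVP//B3LYP-D3(BJ)/def2-SVP in the gas phase, in electronic energy, between the reactant and the product, each at its lowest located minimum. From B3LYP-D3(BJ)/def2-SVP to B3LYP-D3(BJ)/def2-TZVP//B3LYP-D3(BJ)/def2-SVP the barrier, counted from the reactant at its lowest located minimum, moves by 0.0 kcal/mol: the two values count as about the same; both barriers are in electronic energy in the gas phase.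

Now the functional changes, with M06-2X/6-31G(d). The climb here is a 4.1 kcal/mol barrier at M06-2X/6-31G(d)//B3LYP-D3(BJ)/def2-SVP in the gas phase, in electronic energy, above the reactant at its lowest located minimum. The step as a whole comes to a -63.5 kcal/mol reaction energy at M06-2X/6-31G(d)//B3LYP-D3(BJ)/def2-SVP in the gas phase, in electronic energy, between the reactant and the product, each at its lowest located minimum. From B3LYP-D3(BJ)/def2-SVP to M06-2X/6-31G(d)//B3LYP-D3(BJ)/def2-SVP the barrier, counted from the reactant at its lowest located minimum, moves by 0.2 kcal/mol: the two values count as about the same; both barriers are in electronic energy in the gas phase.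

That leaves the final single point, still on the geometries from the start of these notes. The saddle point stands at a 4.7 kcal/mol barrier at M06-2X/def2-TZVP//B3LYP-D3(BJ)/def2-SVP in the gas phase, in electronic energy, above the reactant at its lowest located minimum. The product end of the path gives a -60.4 kcal/mol reaction energy at M06-2X/def2-TZVP//B3LYP-D3(BJ)/def2-SVP in the gas phase, in electronic energy, between the reactant and the product, each at its lowest located minimum. From B3LYP-D3(BJ)/def2-SVP to M06-2X/def2-TZVP//B3LYP-D3(BJ)/def2-SVP the barrier, counted from the reactant at its lowest located minimum, moves by 0.8 kcal/mol: the two values count as about the same; both barriers are in electronic energy in the gas phase.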